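The reactant `CO/[C:1](=[CH:7]\COC[CH:3]=[CH2:5])[CH:8]=[CH2:6]` carries a methoxy group on C1. C1 is double-bonded to C7 and singly bonded to C8, and C8 is double-bonded to C6. From C7 a chain of a methylene, an ether oxygen and a second methylene runs to C3, which is double-bonded to the end carbon C5.

The step as drawn is `CO/[C:1](=[CH:7]\COC[CH:3]=[CH2:5])[CH:8]=[CH2:6]>>CO[C:1]1=[CH:8][CH2:6][CH2:5][C@@H:3]2COC[C@@H:7]21`. As drawn, from left to right, this step is an intramolecular Diels-Alder reaction.

The new bonds are C7-C3 and C6-C5. C1-C8 rises to a double bond, while C7-C1, C8-C6 and C3-C5 each drop to a single bond. The product has a six-membered carbon ring fused to a five-membered ring that holds the oxygen. At the saddle point the ring fusion is cis.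

What can be forecast from these structures alone? The forecaster reasoned that the diene was unactivated apart from its methoxy group. It reasoned that the plain terminal alkene would match it only weakly. The forecaster concluded that the entropic advantage of being intramolecular should drive the closure. It expected the three-atom tether to close a five-membered ring comfortably. It expected to pay mainly the intrinsic cost of bending the diene and beginning two new sigma bonds. The forecaster reasoned that two pi bonds becoming two sigma bonds would be strongly downhill. It expected the lost diene conjugation and the cis-fused skeleton to offset part of that.

How high is the barrier? Unless something else is named, barriers are counted from the reactant at its lowest located minimum and given in electronic energy, in the gas phase, at ωB97M-V/def2-TZVP//B3LYP-D3(BJ)/def2-SVP. The calculation arrives at a barrier that comes to 24.8 kcal/mol in electronic energy above the reactant at its lowest located minimum at ωB97M-V/def2-TZVP//B3LYP-D3(BJ)/def2-SVP in the gas phase. The blind forecast of 22.0 kcal/mol for the barrier in electronic energy above the reactant at its lowest located minimum at ωB97M-V/def2-TZVP//B3LYP-D3(BJ)/def2-SVP in the gas phase was 2.8 kcal/mol too low.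

Which kind of energy is meant? With zero-point energy included, the saddle point stands at a barrier that comes to 25.8 kcal/mol in electronic energy with zero-point energy above the reactant at its lowest located minimum at ωB97M-V/def2-TZVP//B3LYP-D3(BJ)/def2-SVP in the gas phase.

The enthalpy of activation is the heat that must be taken up at constant pressure to bring the reactant to the transition state. Here the path shows a barrier that comes to 24.4 kcal/mol in enthalpy above the reactant at its lowest located minimum at ωB97M-V/def2-TZVP//B3LYP-D3(BJ)/def2-SVP in the gas phase.

Free energy comes next, with a barrier that comes to 28.4 kcal/mol in free energy (harmonic, 1 atm) above the reactant at its lowest located minimum at ωB97M-V/def2-TZVP//B3LYP-D3(BJ)/def2-SVP in the gas phase. Put as a shift, going from electronic energy to free energy (harmonic, 1 atm) at B3LYP-D3(BJ)/def2-SVP in the gas phase raises the barrier, counted from the reactant at its lowest located minimum, by 3.6 kcal/mol. The Grimme treatment of the low modes yields a barrier that comes to 27.8 kcal/mol in free energy (low modes after Grimme, 1 atm) above the reactant at its lowest located minimum at ωB97M-V/def2-TZVP//B3LYP-D3(BJ)/def2-SVP in the gas phase.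

What does the standard state do? The harmonic treatment yields a barrier that comes to 28.4 kcal/mol in free energy (harmonic, 1 M) above the reactant at its lowest located minimum at ωB97M-V/def2-TZVP//B3LYP-D3(BJ)/def2-SVP in the gas phase. The Grimme treatment yields a barrier that comes to 27.8 kcal/mol in free energy (low modes after Grimme, 1 M) above the reactant at its lowest located minimum at ωB97M-V/def2-TZVP//B3LYP-D3(BJ)/def2-SVP in the gas phase.

Where does the count start? A second starting point is the minimum where the path itself begins. From that point the calculation reports a barrier that comes to 23.0 kcal/mol in electronic energy above the minimum at the reactant end of the path at ωB97M-V/def2-TZVP//B3LYP-D3(BJ)/def2-SVP in the gas phase.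

Where does the step lead? The closure ends with a -46.0 kcal/mol reaction energy in electronic energy between the reactant and the product, each at its lowest located minimum at ωB97M-V/def2-TZVP//B3LYP-D3(BJ)/def2-SVP in the gas phase. The blind forecast of -36.0 kcal/mol for the reaction energy in electronic energy between the reactant and the product, each at its lowest located minimum at ωB97M-V/def2-TZVP//B3LYP-D3(BJ)/def2-SVP in the gas phase was 10.0 kcal/mol too high. The path has a -47.5 kcal/mol reaction energy in electronic energy between the minima at the two ends of the path at ωB97M-V/def2-TZVP//B3LYP-D3(BJ)/def2-SVP in the gas phase. The same path shows a -44.7 kcal/mol reaction energy in electronic energy between the minima at the two ends of the path at B3LYP-D3(BJ)/def2-SVP in the gas phase.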